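`c1ccc([N-:8][N+:2]#[CH:6])cc1.COB(OC)[C:3]#[CH:1]`

Two new bonds have to be made in this step, C6-C1 and N8-C3: `c1ccc([N-:8][N+:2]#[CH:6])cc1.COB(OC)[C:3]#[CH:1]>>COB(OC)[c:3]1[n:8](-c2ccccc2)[n:2][cH:6][cH:1]1`. As drawn, none has to break outright. C6 bears one hydrogen and is triply bonded to N2. N2 is formally positive, N8 is formally negative, and N8 bears the phenyl ring. On the other partner, C1 and C3 are triply bonded, C1 bears a hydrogen, and C3 bears the boron with its two methoxy groups. So C6 has to reach C1, and N8 has to reach C3. The product `COB(OC)[c:3]1[cH:1][cH:6][n:2][n:8]1-c1ccccc1` holds a five-membered ring of N8, N2, C6, C1 and C3, with the boron on C3.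

The step drawn here, read from left to right, is a 1,3-dipolar cycloaddition of a nitrile imine to an alkyne.

Now my questions. How high is the barrier of this step? And when I change the kind of energy, what number stands for that same saddle point?

I start from the bare electronic energy. Unless the sentence names something else, read every energy as electronic energy at ωB97M-V/def2-TZVP on geometries from B3LYP-D3(BJ)/def2-SVP in the gas phase and every barrier as measured from the separated molecules. The calculation gives this saddle point a barrier of 2.7 kcal/mol at ωB97M-V/def2-TZVP//B3LYP-D3(BJ)/def2-SVP in the gas phase, in electronic energy, above the separated molecules.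

I take the next term. Zero-point energy is the vibrational energy that every molecule retains at absolute zero. With it included, the step has a barrier of 3.4 kcal/mol at ωB97M-V/def2-TZVP//B3LYP-D3(BJ)/def2-SVP in the gas phase, in electronic energy with zero-point energy, above the separated molecules.

Enthalpy is my next stop, and there I write down a barrier of 3.1 kcal/mol at ωB97M-V/def2-TZVP//B3LYP-D3(BJ)/def2-SVP in the gas phase, in enthalpy, above the separated molecules. The barrier, counted from the separated molecules, moves by 0.4 kcal/mol when enthalpy takes the place of electronic energy at B3LYP-D3(BJ)/def2-SVP in the gas phase: the two values count as about the same.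

I move on to free energy. Here the barrier, counted from the separated molecules, rises by 13.8 kcal/mol when free energy (harmonic, 1 atm) takes the place of electronic energy at B3LYP-D3(BJ)/def2-SVP in the gas phase. That puts the step at a barrier of 16.5 kcal/mol at ωB97M-V/def2-TZVP//B3LYP-D3(BJ)/def2-SVP in the gas phase, in free energy (harmonic, 1 atm), above the separated molecules.

Now I change the treatment of the low modes, and I hold a barrier of 17.5 kcal/mol at ωB97M-V/def2-TZVP//B3LYP-D3(BJ)/def2-SVP in the gas phase, in free energy (low modes after Grimme, 1 atm), above the separated molecules.

The standard state is my last switch. With the harmonic modes I have a barrier of 14.6 kcal/mol at ωB97M-V/def2-TZVP//B3LYP-D3(BJ)/def2-SVP in the gas phase, in free energy (harmonic, 1 M), above the separated molecules. With the Grimme treatment I have a barrier of 15.6 kcal/mol at ωB97M-V/def2-TZVP//B3LYP-D3(BJ)/def2-SVP in the gas phase, in free energy (low modes after Grimme, 1 M), above the separated molecules.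

Now I look at where the step leads. The step has a reaction energy of -96.9 kcal/mol at B3LYP-D3(BJ)/def2-SVP in the gas phase, in electronic energy, between the minima at the two ends of the path. It also has a reaction energy of -100.6 kcal/mol at ωB97M-V/def2-TZVP//B3LYP-D3(BJ)/def2-SVP in the gas phase, in electronic energy, between the minima at the two ends of the path.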